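Notes to self on the hydrogen shift in the nitrophenyl cyclopentadiene. What the forecaster could see was the drawn reaction `O=[N+]([O-])c1ccc([C@@H:9]2[CH:8]=[CH:6][CH:4]=[CH:7]2)cc1>>O=[N+]([O-])c1ccc([C:9]2=[CH:8][CH:6]=[CH:4][CH2:7]2)cc1`, the list of bonds that change, the method and the medium. What it could not see was any energy, length or bond order from the calculation.

The drawing first. In the reactant `O=[N+]([O-])c1ccc([CH:9]2[CH:8]=[CH:6][CH:4]=[CH:7]2)cc1` the hydrogen H9 sits on C9, the one saturated carbon of the five-membered ring, and C9 also bears the nitrophenyl group. C7 is a ring neighbour of C9 and an end of the diene. In the product `O=[N+]([O-])c1ccc([C:9]2=[CH:8][CH:6]=[CH:4][CH2:7]2)cc1` the former H9 sits on C7. On the way, H9-C9 breaks and H9-C7 forms. In the drawn structures C9-C8 rises to a double bond and C6-C4 rises to a double bond. C8-C6 drops to a single bond, and C4-C7 drops to a single bond. The nitro group stands at the other end of the benzene ring and is bonded to none of the reacting atoms.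

Now the forecaster's line of thought. The forecaster pictured a hydrogen passing between two neighbouring ring carbons while the diene slides round by one position. It reasoned that the ring keeps C9 and C7 close, so reaching a bridging arrangement should cost little in geometry. The forecaster argued that the aryl group comes into conjugation with the diene only in the product, so the step should run downhill. It thought that this pull and some conjugation at the saddle point would trim the barrier a little. The nitro group was expected to change the picture hardly at all. For the geometry, the forecaster reasoned that a shift with no intermediate should leave the hydrogen bridging the two carbons almost evenly. It expected the breaking bond to be somewhat the shorter of the two, since the step should be downhill. With both bonds to hydrogen thought to be roughly midway in bond order, the forecaster judged the transition state central.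

On to the calculation, geometry first. In the optimised reactant I find H9-C9 measuring 1.11 Å at the reactant end of the path. At the saddle point the same bond appears as H9-C9 measuring 1.29 Å at the transition state. The forecast of 1.38 Å for H9-C9 was 0.09 Å too long, which counts as a hit. The new contact comes next, and the structure has H9-C7 measuring 1.35 Å, on its way to H9-C7 measuring 1.11 Å at the product end of the path. For this bond, the blind forecast of 1.48 Å for H9-C7 at the transition state was 0.13 Å too long, which counts as a hit.

Next the energy. A convention to fix for these notes: what follows is enthalpy at ωB97M-V/def2-TZVP on geometries from B3LYP-D3(BJ)/def2-SVP in the gas phase wherever nothing else is named, with each barrier counted from the reactant at its lowest located minimum. The climb from `O=[N+]([O-])c1ccc(C2C=CC=C2)cc1` to the saddle point comes out as a barrier in enthalpy above the reactant at its lowest located minimum at ωB97M-V/def2-TZVP//B3LYP-D3(BJ)/def2-SVP in the gas phase that comes to 22.0 kcal/mol. The blind forecast of 23.0 kcal/mol for the barrier in enthalpy above the reactant at its lowest located minimum at ωB97M-V/def2-TZVP//B3LYP-D3(BJ)/def2-SVP in the gas phase was 1.0 kcal/mol too high, which counts as a hit. Across the whole step the computed balance is a -5.1 kcal/mol reaction energy in enthalpy between the separate, relaxed molecules of the two sides at ωB97M-V/def2-TZVP//B3LYP-D3(BJ)/def2-SVP in the gas phase.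

Last question: where along the change does the saddle point lie? One definition before that: by bond order is meant the Wiberg bond order in the IAO basis, by charge the IAO charge, at B3LYP-D3(BJ)/def2-SVP. The hydrogen is tied to its two carbons with a bond order of 0.46 for H9-C9 at the transition state and a bond order of 0.40 for H9-C7. In terms of progress, H9-C9 has covered 49% of the way to its product bond order, and H9-C7 has covered 43% of the way to its product bond order. The ring bonds stand between their drawn extremes, with a bond order of 1.28 for C9-C8 and a bond order of 1.51 for C8-C6 on one side of the ring. On the other side there are a bond order of 1.40 for C6-C4 and a bond order of 1.42 for C4-C7. The whole set of changes carries a synchronicity of 0.94 at the transition state, and the path runs in one stage. On average the two forming and breaking bonds stand at 46% of their change in bond order at the transition state. As to position, the blind forecast that the transition state would be central holds: the transition state is central.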